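`C[C@@:6]1(Oc2ccccc2)[CH:9]=[CH:1][O:2]1>>C/[C:6](Oc1ccccc1)=[CH:9]\[CH:1]=[O:2]`

`CC(C)(C)[C@:6]1(C)[CH:9]=[CH:1][O:2]1>>CC(C)(C)/[C:6](C)=[CH:9]/[CH:1]=[O:2]`

The two reactions shown share their class: either one, taken from left to right as drawn, is a four-electron ring opening of a 2H-oxete.

Same in both: the left-hand side is a four-membered ring of one oxygen and three carbons, and on the right-hand side that ring is gone, leaving an open chain. Ring atoms in order: O2, C1, C9, C6, with C6 closing back onto O2. On the left, C1 and C9 share the double bond, and C6 is a saturated carbon carrying a methyl group. On the right, the chain runs O2, C1, C9, C6, with an aldehyde carbonyl at one end and a carbon-carbon double bond at the other. O2-C6 breaks, and this opens the ring. O2-C1 rises to a double bond. C9-C6 rises to a double bond. C1-C9 drops to a single bond.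

The one changed group is the other substituent on C6. The phenoxy member has a phenoxy group there, tied to C6 through its own oxygen; the tert-butyl member has a tert-butyl group, tied through its central carbon. On the left-hand side, this group sits on the ring carbon that holds O2. On the right-hand side, it sits on the double-bond carbon C6, again directly on an atom whose bonds change.

One definition serves both members: right-hand side less left-hand side, taken between the reactant and the product, each at its lowest located minimum; lower means further towards the negative; at 1.0 kcal/mol or less apart, two reaction energies are too close to call; the same structures, those optimised in the gas phase, are used in both media; the reaction energies compared are electronic ones, from the single level B3LYP-D3(BJ)/def2-SVP.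

The phenoxy member's reaction energy in the gas phase amounts to -29.9 kcal/mol, the tert-butyl member's to -25.8 kcal/mol: a difference of 4.1 kcal/mol, and the phenoxy member lies lower.

In a conductor-like polarizable continuum model of toluene the reaction energy of the phenoxy member is -30.4 kcal/mol and that of the tert-butyl member -26.5 kcal/mol: the phenoxy member is lower in reaction energy by 3.9 kcal/mol.

The tert-butyl member's reaction energy less the phenoxy member's equals the energy of an exchange on paper, in which the tert-butyl member's reaction runs forwards and the phenoxy member's backwards.

As the medium changes, the phenoxy member's reaction energy shifts by -0.5 kcal/mol, the tert-butyl member's by -0.7 kcal/mol; the difference was +4.1 kcal/mol and becomes +3.9 kcal/mol: a change of 0.2 kcal/mol.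

For this class the count runs over 368 pairs, which draw on 264 reactions: the median shift of a reaction energy is 0.5 kcal/mol in size, the median change of a difference 0.3 kcal/mol; eight in ten differences change by 0.6 kcal/mol or less; 303 pairs can be ranked in the gas phase, and in the conductor-like model of toluene the ranking is unchanged in 295, reversed in none and lost, as too close, in 8; that count includes this pair.

Given a further pair from this class, carry the difference in the gas phase over unchanged; eight times out of ten the difference in the conductor-like model of toluene lies within 0.6 kcal/mol of that; the lower member stays the lower in 295 of 303 pairs that can be ranked; single reaction energies are shifted more, but less than twice as much: 0.5 kcal/mol against 0.3 kcal/mol in the median; agreement between the two settings is counted; the accuracy of the continuum model is a separate matter.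

This pair's own difference changes by 0.2 kcal/mol between the two settings, within the rule's 0.6 kcal/mol; the ranking is the same both times: the phenoxy member lies lower in the gas phase and in the conductor-like model of toluene.

How often such an estimate holds was counted on some computed cases of the class; for further cases it may hold less often.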